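In `C[C:8]1(C)[S:2][CH:9]=[CH:3][CH:1]=[C:6]1c1cccc([N+](=O)[O-])c1>>C[C:8](C)=[C:6](c1cccc([N+](=O)[O-])c1)/[CH:1]=[CH:3]\[CH:9]=[S:2]`, S2-C8 has to break, and new double bonds have to be made at S2-C9, C8-C6 and C1-C3. As drawn, from left to right, this step is a six-electron ring opening of a 2H-thiopyran, in which the bond from sulfur to the saturated ring carbon breaks, to an open-chain thiocarbonyl compound with a cis middle double bond. One molecule stands on each side, and the two are isomers. The reactant holds a six-membered ring of five carbons and one sulfur, with S2 bonded to C8 and to C9 by single bonds. The ring carries two carbon-carbon double bonds, one between C3 and C9 and one between C1 and C6, and the single bond C1-C3 lies between them. C8 is bonded to S2, to C6 and to two methyl groups. C6 carries a phenyl ring, and that phenyl ring has a nitro group in the meta position. C1, C3 and C9 carry one hydrogen each. The product is an open chain of atoms that runs from C8 through C6, C1 and C3 to C9 and ends at S2. The phenyl ring is the one ring on this side. S2 is a terminal atom, with C9 as its one partner, and C9 is the thiocarbonyl carbon, bearing a hydrogen. At the other end of the chain, C8 has three neighbours, all of them carbons: C6 and the two methyl carbons. C6-C1 drops to a single bond, and C3-C9 drops to a single bond. A reaction energy is the difference between the reactant and the product, each at its lowest located minimum; one set of geometries, optimised at B3LYP-D3(BJ)/def2-SVP, serves both levels; the comparison is of electronic energies in the gas phase. From B3LYP-D3(BJ)/def2-SVP to ωB97M-V/def2-TZVP this step's reaction energy goes from 16.2 kcal/mol to 19.5 kcal/mol; that is a shift of +3.3 kcal/mol. Among the 290 steps counted for this class, the median shift is +5.6 kcal/mol, with eight of ten between +3.8 kcal/mol and +7.0 kcal/mol; among those counted, this step lies under that span. Given a further step of the class, add 5.6 kcal/mol to its reaction energy at B3LYP-D3(BJ)/def2-SVP to estimate the one at ωB97M-V/def2-TZVP, allowing 1.8 kcal/mol (how far the span above reaches from its median); the margin is on the shift between the two levels alone, not on how accurate either level is. This step by the rule: 16.2 kcal/mol plus 5.6 kcal/mol comes to 21.8 kcal/mol, against 19.5 kcal/mol at ωB97M-V/def2-TZVP, 2.3 kcal/mol away, outside the margin.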